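`C/[CH:6]=[N:5]/[NH2:9].C[C:7](O)=[C:1](C)C`

Six atoms carry every change in this step, and at the saddle point they form a ring: C1, H9, N9, N5, C6 and C7. The two molecules that meet are `C/C=N/N`, labelled `C/[CH:6]=[N:5]/[NH2:9]`, and `CC(C)=C(C)O`, labelled `C[C:7](O)=[C:1](C)C`. What has to happen to reach `[H]/[N:9]=[N:5]/[CH:6](C)[C:7](C)(O)[CH:1](C)C`? Going round the ring, N9-H9 breaks and C1-H9 forms, so the hydrogen passes from nitrogen to carbon. C7-C6 forms and joins the two molecules. In the same step C7-C1 drops to a single bond, C6-N5 drops to a single bond, and N9-N5 rises to a double bond. The hydroxyl group stays on C7 throughout.

All of this can be read from the drawn structures. What they leave open is the height of the saddle point, and a height means nothing until its terms are fixed. Here they are: unless something else is named, an energy here is an electronic energy at B3LYP-D3(BJ)/def2-SVP in the gas phase, and a barrier is counted from the separated molecules. The saddle point and the minima on both sides were optimised at B3LYP-D3(BJ)/def2-SVP; the other levels are single points on those geometries.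

How much of the number belongs to the step, and how much to the level chosen? Start with the dispersion term, which can be separated out: at B3LYP-D3(BJ)/def2-SVP, in electronic energy, the D3(BJ) dispersion term lowers the barrier, counted from the separated molecules, by 9.8 kcal/mol. What does the change to the third level do? Here, set against B3LYP-D3(BJ)/def2-SVP, ωB97M-V/def2-TZVP//B3LYP-D3(BJ)/def2-SVP raises the barrier, counted from the separated molecules, by 6.8 kcal/mol, both in electronic energy in the gas phase.

Only now is it fair to ask for the barriers themselves. In the calculation, on the geometries optimised at B3LYP-D3(BJ)/def2-SVP, the saddle point's and those of the minima on both sides, the barrier in electronic energy above the separated molecules in the gas phase comes to 26.0 kcal/mol at B3LYP-D3(BJ)/def2-SVP, 35.8 kcal/mol at B3LYP/def2-SVP and 32.9 kcal/mol at ωB97M-V/def2-TZVP.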